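`C[C:4](=O)[O:7][NH:2][O:1]O`

I take this one atom at a time. The carbonyl carbon C4 carries a methyl group and a doubly bonded oxygen, and its third neighbour is O7. So an acetyl group sits on O7. O7 links that carbon to N2. N2 carries one hydrogen and one more oxygen, O1. O1 carries a hydroxyl group at the end of the chain. Reading along the chain, I get the acetyl group, O7, N2, O1, and the hydroxyl group.

Now the reaction as drawn: `C[C:4](=O)[O:7][NH:2][O:1]O>>C[C:4](=O)[O:1]O.[O:7]=[NH:2]`.

I read the changes off both sides. On the right, C4 is bonded to O1, so C4-O1 forms. C4-O7 breaks. N2-O1 breaks. N2-O7 rises to a double bond. The hydroxyl group stays on O1 and the hydrogen stays on N2. So the acetyl group has moved from O7 to O1, and N2 and O7 end up as a small molecule of their own. One bond forms, two break, and one changes its order. The reacting atoms at the transition state form a ring of four atoms: C4, O7, N2 and O1.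

Three things are open. How high is the barrier? Where on the path does the transition state lie? Do the bonds change together or one after the other?

I fix my yardsticks now. By bond order is meant the Wiberg bond order in the IAO basis. Barriers are counted from the minimum at the reactant end of the path; unless something else is named they are given in electronic energy, in the gas phase, at B3LYP-D3(BJ)/def2-SVP.

I keep my eye on three contacts: C4-O1, C4-O7 and N2-O1. At 51% of the stretch of the path in which the bonds change the electronic energy at B3LYP-D3(BJ)/def2-SVP in the gas phase is 37.4 kcal/mol above the minimum at the reactant end of the path, with C4-O1 at 2.11 Å (bond order 0.17), C4-O7 at 1.46 Å (0.84), N2-O1 at 1.83 Å (0.69).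

Next I look for the top of the climb. The transition state lies at 67% of the stretch of the path in which the bonds change. Judged by how far the bond changes have come, the transition state is central.

How high is that top? The climb comes to a 46.3 kcal/mol barrier in electronic energy above the minimum at the reactant end of the path at B3LYP-D3(BJ)/def2-SVP in the gas phase. Beside it stands a 50.2 kcal/mol barrier in electronic energy above the minimum at the reactant end of the path at ωB97M-V/def2-TZVP//B3LYP-D3(BJ)/def2-SVP in the gas phase.

Now the question of sequence. I put the three bonds side by side: C4-O1 is half changed at 72% of the stretch of the path in which the bonds change; C4-O7 is half changed at 65% of that stretch; N2-O1 is half changed at 57% of that stretch. For the saddle point itself, at the transition state, C4-O1 is less advanced than N2-O1.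

How many stages does the path have? The path runs in one stage.

I go on past the top and check the same three contacts again. At 98% of the stretch of the path in which the bonds change the electronic energy at B3LYP-D3(BJ)/def2-SVP in the gas phase is 15.3 kcal/mol above the minimum at the reactant end of the path, with C4-O1 at 1.40 Å (bond order 0.97), C4-O7 at 2.27 Å (0.08), N2-O1 at 2.57 Å (0.01). The point at 98% of that stretch is not the path's end: its energy stands 15.5 kcal/mol above the minimum at the product end of the path. The calculation gives a -0.2 kcal/mol reaction energy in electronic energy between the minima at the two ends of the path at B3LYP-D3(BJ)/def2-SVP in the gas phase.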